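`C[C:3](C)=[O+:6][O-:1].Clc1ccc(CC[SH:9])cc1`

Two methyl groups sit on C3 of the carbonyl oxide, and on the thiol a two-carbon chain sits on S9 and leads to a benzene ring that carries a chlorine atom at the para position: `C[C:3](C)=[O+:6][O-:1].Clc1ccc(CC[SH:9])cc1>>C[C:3](C)([O:6][OH:1])[S:9]CCc1ccc(Cl)cc1`. As drawn, from left to right, this step is an addition of the S-H bond of a single thiol molecule across a carbonyl oxide, computed in the gas phase.

On the left of the arrow there are two separate molecules. The carbonyl oxide is a chain of three atoms, C3, O6 and O1, with a double bond between C3 and O6. O6 carries a formal positive charge, and the end atom O1 carries a formal negative charge. In the thiol, S9 holds H9, and this hydrogen is the one that changes partners.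

On the right of the arrow there is one neutral molecule, with no formal charge on any atom. C3-S9 forms, and this new bond joins the carbon of the carbonyl oxide to the sulfur of the thiol. S9-H9 breaks. O1-H9 forms, which gives the end oxygen the hydrogen that the sulfur held on the left. C3-O6 drops to a single bond. C3 has three neighbours on the left of the arrow and four on the right, with S9 as the new one. On the right, S9 is a sulfide sulfur, bonded to C3 and to its carbon chain. The oxygen chain on C3 now ends in H9.

Both reaction energies are differences between the separate, relaxed molecules of the two sides, product side less reactant side; the class is one in which two molecules become one; everything here is at B3LYP-D3(BJ)/def2-SVP in the gas phase, the geometries and harmonic frequencies too; 298.15 K, every species an ideal gas at 1 atm; the entropy term means minus the temperature times the entropy of the product side less that of the reactant side, so lost entropy shows as a plus. A correction of +16.8 kcal/mol leads from this step's reaction energy of -40.4 kcal/mol in electronic energy to -23.6 kcal/mol in free energy. +13.0 kcal/mol is the entropy term by itself: two freely moving molecules have become one, which trades translation and rotation for vibration; zero-point energy and thermal enthalpy make up the other +3.8 kcal/mol of the correction. For the 30,148 computed steps of whatever class in which two molecules become one, the largest with 28 non-hydrogen atoms, +18.1 kcal/mol is the median correction, and from +16.0 kcal/mol to +19.8 kcal/mol lie four in five; so the rule by the count of molecules reads, for a step of no known class: its electronic reaction energy plus 18.1 kcal/mol, with 2.1 kcal/mol as the margin. That count is mostly of cycloadditions, though, and a whole class of any kind can lie outside its margin, often at about 15 kcal/mol. For the 92 steps counted in this class alone the correction has a median of +17.8 kcal/mol and spans +17.0 kcal/mol to +19.1 kcal/mol in four cases of five; the step told here stands under that range. To estimate the reaction energy in free energy of a further step of this class, add 17.8 kcal/mol to its electronic reaction energy and allow a margin of 1.3 kcal/mol, that range's farthest reach from its median, which covers at least four in five of the counted steps; neither margin says how accurate a reaction energy is at this level: each measures the spread of the correction. For this step the estimate by the count of molecules is -22.3 kcal/mol, the computed value -23.6 kcal/mol: 1.3 kcal/mol away, inside the count's margin of 2.1 kcal/mol. With the class known, -40.4 kcal/mol plus 17.8 kcal/mol comes to -22.6 kcal/mol, which leaves 1.0 kcal/mol to the computed -23.6 kcal/mol, inside the class's margin of 1.3 kcal/mol; on this step the class's rule is the closer of the two; a step beyond the end of the class's range that lies nearer the median can still lie inside the class's margin, which is that range's longer side.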